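`COc1ccc([C:5]#[N+:7][N-:2]C)cc1.CO[C:1]#[CH:8]`

Looking at the drawing, the groups at the reacting atoms come first: in the nitrile imine, C5 carries a benzene ring with a methoxy group at the position opposite, and N2 carries a methyl group, while in the alkyne, C1 carries a methoxy group through its oxygen and C8 carries one hydrogen: `COc1ccc([C:5]#[N+:7][N-:2]C)cc1.CO[C:1]#[CH:8]>>COc1ccc(-[c:5]2[n:7][n:2](C)[cH:8][c:1]2OC)cc1`. The step drawn here, read from left to right, is a 1,3-dipolar cycloaddition of a nitrile imine to an alkyne. The nitrile imine is a chain of three atoms, C5, N7 and N2, with a triple bond drawn between C5 and N7, a formal plus charge on N7 and a formal minus charge on N2. As drawn, N2 has two bonds, one to N7 and one to its methyl group. The partner is methoxyacetylene, with its triple bond between C1 and C8. Two bonds form, C5-C1 and N2-C8, so each end of the chain takes one carbon of the alkyne. A five-membered ring closes from C5, N7, N2, C8 and C1, and the product carries no formal charges. In that ring, the drawing has neither C5-N7 nor C1-C8 as a triple bond. C5 now bears the benzene ring and sits next to C1 with its methoxy group, N7 bears ring bonds alone, and C8 bears its hydrogen beside the methylated N2. Gas phase, electronic energies, barriers from the complex of the two partners; the geometries come from B3LYP-D3(BJ)/def2-SVP. This step's barrier is 9.8 kcal/mol at B3LYP-D3(BJ)/def2-SVP and 10.8 kcal/mol at B3LYP-D3(BJ)/def2-TZVP: it moves by +1.0 kcal/mol. The moves of 121 steps computed alike in its class have the median +0.8 kcal/mol; the middle eight tenths reach from 0.0 kcal/mol to +1.2 kcal/mol: this step lies inside that span. For a next step computed alike, put the B3LYP-D3(BJ)/def2-TZVP barrier at the B3LYP-D3(BJ)/def2-SVP barrier plus the class's median, allowance 0.8 kcal/mol: for eight of ten or more of the counted steps the allowance was enough. By themselves this step's two barriers differ by 1.0 kcal/mol; the sum comes to 10.6 kcal/mol with the median, 0.2 kcal/mol away: within the allowance. This step is one of the 121 steps counted.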